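`CCOC(=O)[C@H:2](C)[C:3](=O)[N:1]=[N+:9]=[N-:5]>>CCOC(=O)[C@H:2](C)[N:1]=[C:3]=O.[N:9]#[N:5]`

`COC[C@H:2](C)[C:3](=O)[N:1]=[N+:9]=[N-:5]>>COC[C@H:2](C)[N:1]=[C:3]=O.[N:9]#[N:5]`

The two reactions shown share their class: either one, taken from left to right as drawn, is a Curtius rearrangement.

The ethoxycarbonyl member and the methoxymethyl member share their reacting atoms: a carbonyl carbon C3, bonded to C2 and to the azide chain N1, N9, N5. Each left-hand side is a single molecule, an acyl azide. Each right-hand side holds two molecules: an isocyanate, in which N1 stands between C2 and C3, and dinitrogen, made up of N9 and N5. The right-hand side has one bond that the left-hand side lacks, C2-N1. Two bonds are gone: C2-C3 and N1-N9. Two other bonds are drawn with a new order: C3-N1 is single on the left-hand side and double on the right-hand side, and N9-N5 is double on the left-hand side and triple on the right-hand side. The one group that is changed stands on C2: an ethoxycarbonyl group in the ethoxycarbonyl member, a methoxymethyl group in the methoxymethyl member. It sits directly on C2, an atom whose bonds change, on both sides of each reaction. Its neighbour across the changing bond is C3 on the left-hand side and N1 on the right-hand side.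

Both reaction energies are defined alike: the difference between the separate, relaxed molecules of the two sides, with the left-hand side subtracted; the reaction energies compared are electronic ones, from the single level B3LYP-D3(BJ)/def2-SVP; the four numbers rest on the structures optimised in the gas phase; lower means more negative or less positive, and a lower member is named only where the two differ by more than 1.0 kcal/mol. Taken in the gas phase, the reaction energy is -45.1 kcal/mol in the ethoxycarbonyl member's case and -46.1 kcal/mol in the methoxymethyl member's; the two differ by 1.0 kcal/mol: too close to call. The ethoxycarbonyl member's reaction energy in a conductor-like polarizable continuum model of acetonitrile amounts to -44.7 kcal/mol, the methoxymethyl member's to -46.1 kcal/mol; the difference comes to 1.4 kcal/mol, and the lower value belongs to the methoxymethyl member. The methoxymethyl member's reaction energy less the ethoxycarbonyl member's equals the energy of an exchange on paper, in which the methoxymethyl member's reaction runs forwards and the ethoxycarbonyl member's backwards. On going from the gas phase to the conductor-like model of acetonitrile the reaction energy of the ethoxycarbonyl member shifts by +0.4 kcal/mol, the one of the methoxymethyl member by 0.0 kcal/mol; the difference was -1.0 kcal/mol and becomes -1.4 kcal/mol: a change of 0.4 kcal/mol. From 203 reactions of this class 297 pairs were formed and counted: the median sizes are 0.6 kcal/mol for the shift of a reaction energy and 0.4 kcal/mol for the change of a difference; in eight pairs out of ten the change stays at 0.9 kcal/mol or less; for the 148 pairs that can be ranked in the gas phase, the ranking in the conductor-like model of acetonitrile is the same in 124, reversed in none and too close to call in 24; the pairs counted for the class include this pair. For a pair of the class that was not counted, carry the difference in the gas phase over unchanged; eight times out of ten the difference in the conductor-like model of acetonitrile lies within 0.9 kcal/mol of that; of the 148 ranked pairs the ranking survives in 124; single reaction energies are shifted more, but less than twice as much: 0.6 kcal/mol against 0.4 kcal/mol in the median; what is measured is the change of medium, not the error of the continuum model. This pair's own difference changes by 0.4 kcal/mol between the two settings, within the rule's 0.9 kcal/mol; the call is too close in the gas phase; in the conductor-like model of acetonitrile the lower reaction energy belongs to the methoxymethyl member.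

How often such an estimate holds was counted on some computed cases of the class; for further cases it may hold less often.

B3LYP-D3(BJ)/def2-SVP puts the gas-phase reaction energies too high: on the same geometries ωB97M-V/def2-TZVP gives -54.7 kcal/mol for the ethoxycarbonyl member and -55.1 kcal/mol for the methoxymethyl member.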